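`Clc1cccc([N:7]=[N+:2]=[N-:5])c1.NC(=O)[CH:3]=[CH2:8]`

Look for N7-C3 and N5-C8 in this drawing, and you find them on the product side alone: `Clc1cccc([N:7]=[N+:2]=[N-:5])c1.NC(=O)[CH:3]=[CH2:8]>>NC(=O)[C@H:3]1[N:7](c2cccc(Cl)c2)[N:2]=[N:5][CH2:8]1`. The step drawn here, read from left to right, is a 1,3-dipolar cycloaddition of an azide to an alkene.

What are you looking at on the left? One molecule is the azide, a chain of three nitrogens, N7, N2 and N5, with a formal plus on N2 and a formal minus on N5. N7 is the end that carries the aromatic ring, and that ring has a chlorine meta to the azide. The other molecule is the alkene, with its double bond between C3 and C8. C3 carries a primary amide group and one hydrogen, and C8 is a methylene end.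

What do you find on the right? One molecule, with every atom of the two on the left still in it, and it holds a ring of five atoms, three nitrogens and two carbons. Which end meets which? N7 bonds to C3, so the nitrogen with the aromatic ring is joined to the carbon with the amide group, and N5 bonds to C8, the methylene end. Does any bond go altogether? None is drawn as gone: N7-N2 drops to a single bond, and C3-C8 drops to a single bond. The formal charges on N2 and N5 are absent from the product as drawn. The drawing also gives C3 a defined configuration on the product side.

In this class two molecules become one; both reaction energies are taken between the separate, relaxed molecules of the two sides, the reactant side's energy being taken off the product side's; the geometries, the harmonic frequencies and the energies all come from one level, B3LYP-D3(BJ)/def2-SVP in the gas phase. This step has an electronic reaction energy of -29.0 kcal/mol; with zero-point energy it stands at -24.9 kcal/mol: a correction of +4.1 kcal/mol. The correction is a change in zero-point energy, the energy that every vibration keeps even at absolute zero: where two molecules join, part of their translation and rotation turns into new vibrations, which add to the product side's zero-point energy. For the 22,029 computed steps of whatever class in which two molecules become one, the largest with 28 non-hydrogen atoms, the corrections have their median at +4.5 kcal/mol; +3.4 kcal/mol to +5.6 kcal/mol holds four in five; so a step of no known class is estimated by its electronic reaction energy plus 4.5 kcal/mol, with 1.1 kcal/mol as the margin. That count is mostly of cycloadditions, though, and a whole class of any kind can lie outside its margin. In this one class 636 steps are counted: median correction +4.0 kcal/mol, four fifths of them between +3.6 kcal/mol and +4.5 kcal/mol; this step's own correction lies inside that range. For a further step of the class: add 4.0 kcal/mol to its electronic reaction energy to obtain the one with zero-point energy; margin 0.5 kcal/mol (how far that range reaches from its median); the margins told here describe the correction's spread, not the reaction energy's accuracy. Here the rule by the count of molecules yields -24.5 kcal/mol and the calculation -24.9 kcal/mol: a gap of 0.4 kcal/mol, inside that rule's margin of 1.1 kcal/mol. The class's rule, worked likewise: -29.0 kcal/mol plus 4.0 kcal/mol gives -25.0 kcal/mol, 0.1 kcal/mol from the computed -24.9 kcal/mol, inside the class's margin of 0.5 kcal/mol; on this step the class's rule is the closer of the two.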